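Student: How high is the barrier for `N#Cc1ccc([C:6]2=[CH:9][CH2:1][N:8]=[N:7][CH2:3]2)cc1>>N#Cc1ccc([C:6]([CH:9]=[CH2:1])=[CH2:3])cc1.[N:8]#[N:7]`, and how far does that number shift from one surrounding to another?

Tutor: Start with the bonds that have to be made and broken. C1-N8 breaks and C3-N7 breaks. Those are the two bonds that break, and each of them ties a ring carbon to a nitrogen. No bond forms between atoms that were apart in the reactant. What gets made is bond order between atoms that are already neighbours: C1-C9 rises to a double bond, C6-C3 rises to a double bond, and N7-N8 rises from a double bond to a triple bond. C9-C6, double in the reactant, drops to a single bond.

Now read the reactant as drawn. It holds a six-membered ring, and going round it you meet C6, C9, C1, N8, N7 and C3, then C6 again. The two nitrogens stand side by side, and each is joined to a methylene carbon: N8 to C1, N7 to C3. C9 carries one hydrogen. C6 carries an aryl ring with a cyano group at the para position. None of the changing bonds lies in that aryl ring or in the cyano group.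

Then read the products. Take N7 and N8 out of the ring and they leave as one molecule of dinitrogen, `N#N`. The four carbons left behind make an open chain running C3, C6, C9, C1. This is the diene `[CH2:1]=[CH:9][C:6](=[CH2:3])c1ccc(C#N)cc1`, with methylene ends at C1 and C3 and the aryl ring on C6. So one molecule goes in and two come out. A drawing gives no height for the barrier, so this is the point to turn to the calculation.

Energies are electronic, at B3LYP-D3(BJ)/def2-SVP; the barrier is counted from the minimum at the reactant end of the path; each number in a solvent rests on single points at the gas-phase geometries and is set against the gas phase; 0.5 kcal/mol or less counts as about the same. The calculation finds a barrier of 9.7 kcal/mol in the gas phase for this step. With the conductor-like model, acetonitrile raises the barrier by 2.0 kcal/mol; toluene raises it by 1.1 kcal/mol. With SMD, acetonitrile raises the barrier by 2.9 kcal/mol; toluene raises it by 1.6 kcal/mol. The two continuum models part most for acetonitrile: SMD gives a barrier 0.9 kcal/mol higher than the conductor-like model. By charge is meant the IAO charge. The labelled atoms are the six ring atoms of the reactant as drawn, C1, C3, C6 and C9 on carbon and N7 and N8 on nitrogen; at them C1-N8 and C3-N7 break, C1-C9 and C6-C3 rise to double bonds, N7-N8 rises to a triple bond and C9-C6 drops to a single bond. At the transition state the labelled atoms bear about as much charge, signs aside, as at the reactant end of the path. In every 100 steps computed alike whose labelled atoms bear about as much charge, signs aside, at the transition state, acetonitrile in the conductor-like model lowers the barrier in 51, raises it in 16 and leaves it about the same in 33: this step belongs to the 16 with the higher barrier; in SMD acetonitrile raises this step's barrier.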